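Let me start with what the two paths share. Both begin from one molecule, `CC[c:10]1[cH:12][cH:13][c:5]([O:11][CH2:8]/[CH:6]=[CH:4]/C)[cH:1][cH:2]1`. I read it atom by atom. It has one six-membered ring. An ethyl group stands on C10. Across the ring, C5 carries O11. From O11 a chain runs on through C8, then C6, then C4, and a methyl group stands on C4. C6-C4 is the double bond of that chain. C13 is a ring carbon next to C5, with a hydrogen on it.

Now the change itself, as drawn for the chair path: `CC[c:10]1[cH:12][cH:13][c:5]([O:11][CH2:8]/[CH:6]=[CH:4]/C)[cH:1][cH:2]1>>CC[C:10]1=[CH:12][C@@H:13]([C@H:4](C)[CH:6]=[CH2:8])[C:5](=[O:11])[CH:1]=[CH:2]1`. I trace it. C13-C4 forms. O11-C8 breaks. The six atoms C13, C5, O11, C8, C6 and C4 make up the ring in which this happens. C5-O11 rises to a double bond. C8-C6 rises to a double bond. C6-C4 drops to a single bond. C13-C5 drops to a single bond. Further round the old ring, C13-C12 drops to a single bond and C12-C10 rises to a double bond. In the chair labels I also track the far side of that ring: C5-C1 drops to a single bond, C2-C1 rises to a double bond, and C10-C2 drops to a single bond. The ethyl group stays on C10. C13 now carries its hydrogen and C4, and C5 has become a carbonyl carbon.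

So where is the fork? The bonds that form and break are the same on both paths. The name is what differs. At one saddle point the six ring atoms lie roughly as in the chair form of cyclohexane, at the other roughly as in the boat form. The chair path ends at `[CH2:8]=[CH:6][C@@H:4](C)[C@@H:13]1[CH:12]=[C:10](CC)[CH:2]=[CH:1][C:5]1=[O:11]`. The boat path ends at `[CH2:8]=[CH:6][C@@H:4](C)[C@H:13]1[CH:12]=[C:10](CC)C=C[C:5]1=[O:11]`. I compare the two drawings, and the configuration at C13 differs.

I fix my terms for the bonds. The charges are IAO charges and the bond orders are of Wiberg's kind, in the IAO basis, at B3LYP-D3(BJ)/def2-SVP. Now the open questions. How far has each bond come at each saddle point? How high is each barrier? Which path has the lower barrier?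

I take the chair path. Which has come further there, O11-C8 or C13-C4? In the calculation, O11-C8 is further along than C13-C4 at the chair transition state. And how far has the breaking bond gone? In the computed structure, O11-C8 has covered 74% of the way to its product bond order at the chair transition state.

I ask both questions again for the boat path. At the boat transition state, O11-C8 is further along than C13-C4. For the breaking bond, O11-C8 has covered 81% of the way to its product bond order at the boat transition state.

Where do the saddle points stand along their paths? The transition state is central in both paths.

Next I need heights. I settle how to read the energies. Unless the sentence names something else, read every energy as electronic energy at ωB97M-V/def2-TZVP on geometries from B3LYP-D3(BJ)/def2-SVP in the gas phase and every barrier as measured from the reactant at its lowest located minimum.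

How high is each barrier, and what is the gap? From the boat path to the chair path the barrier in electronic energy above the reactant at its lowest located minimum at ωB97M-V/def2-TZVP//B3LYP-D3(BJ)/def2-SVP in the gas phase goes down by 3.4 kcal/mol, from 43.2 kcal/mol to 39.8 kcal/mol. On these numbers, the chair path is favoured over the boat path, of the paths computed.

What sets the two saddle points apart? I go through them one question at a time. The two paths are about the same in the share of its change in bond order that C13-C4 has made, the charge on C13, the charge on O11, the charge on C8 and the charge on C4, all at the transition state.

And the breaking bond, O11-C8? The share of its change in bond order that O11-C8 has made at the boat transition state, 81%, is larger than that at the chair transition state, 74%.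

I turn to the far end of each path, the two products I compared at C13. The reaction energy in electronic energy between the reactant and the product, each at its lowest located minimum at ωB97M-V/def2-TZVP//B3LYP-D3(BJ)/def2-SVP in the gas phase on the boat path, 10.3 kcal/mol, and that on the chair path, 10.6 kcal/mol, are about the same.

One pair of barriers remains, on the geometries' own method. The barrier in electronic energy above the reactant at its lowest located minimum at B3LYP-D3(BJ)/def2-SVP in the gas phase on the chair path, 33.9 kcal/mol, is lower than that on the boat path, 36.1 kcal/mol.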